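Two bonds have to be made in `FC(F)(F)[C:8]#[N+:6][O-:5].C/[CH:7]=[N:2]/C>>C[C@@H:7]1[O:5][N:6]=[C:8](C(F)(F)F)[N:2]1C`, C8-N2 and O5-C7, and the other drawn changes are of bond order alone, at C8-N6 and N2-C7. As drawn, from left to right, this step is a 1,3-dipolar cycloaddition of a nitrile oxide to an imine. The nitrile oxide `FC(F)(F)[C:8]#[N+:6][O-:5]` carries its reacting atoms in a row: C8 is triple-bonded to N6, and N6 is singly bonded to O5. The formal charges are plus on N6 and minus on O5. Its one substituent is the trifluoromethyl group on C8. The imine `C/[CH:7]=[N:2]/C` has its reacting atoms in the double bond N2-C7. C7 bears a methyl group and a hydrogen, N2 bears a methyl group, and the two methyl groups stand on opposite sides of that double bond as drawn. The labels pair the ends of the two molecules: C8 with N2, and O5 with C7. N2-C7 drops to a single bond. C8-N6, a triple bond in the reactant, is a double bond in the product. At the saddle point the reacting atoms C8, N6, O5, C7 and N2 form a ring of five atoms. The product `C[C@@H:7]1[O:5][N:6]=[C:8](C(F)(F)F)[N:2]1C` has a new five-membered ring, closed by C8-N2 and O5-C7, and it carries no formal charges. C7 is now a stereocentre bearing O5, N2, its methyl group and its hydrogen. C8 bears N2 beside the trifluoromethyl group, and N2 has three single bonds, to C7, to C8 and to its methyl group. Geometries from B3LYP-D3(BJ)/def2-SVP; on them electronic energies in the gas phase, barriers from the separated molecules. This step's barrier is 8.5 kcal/mol at B3LYP/def2-SVP and 2.1 kcal/mol at B3LYP-D3(BJ)/def2-SVP: it moves by -6.4 kcal/mol. Among the 50 steps of its class computed alike the median move is -7.6 kcal/mol; between -9.2 kcal/mol and -5.6 kcal/mol lie eight of ten: this step lies inside that span. For a next step of this class computed alike: add the class's median to the barrier at B3LYP/def2-SVP and allow for 2.0 kcal/mol: in eight of ten or more of these steps the sum lay that near the barrier at B3LYP-D3(BJ)/def2-SVP. For this step the sum is 0.9 kcal/mol and the barrier at B3LYP-D3(BJ)/def2-SVP 2.1 kcal/mol: 1.2 kcal/mol apart, within the allowance; without the median added the miss is 6.4 kcal/mol; this step is itself among the 50 steps counted.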